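Start with what you can read off the drawing, the groups on and next to the reacting atoms: `Cc1ccc(/[CH:2]=[CH:3]/[CH2:9][O:1][C:6](C(Cl)(Cl)Cl)=[NH:7])cc1>>Cc1ccc([C@H:2]([CH:3]=[CH2:9])[NH:7][C:6](C(Cl)(Cl)Cl)=[O:1])cc1`. As drawn, from left to right, this step is a [3,3]-sigmatropic rearrangement of an allylic imidate to an amide (the Overman type).

What sits at C2 on the left? You find a tolyl ring, its methyl group para to C2, and one hydrogen, and a double bond joins C2 to C3, which carries one hydrogen of its own. And at C9? This methylene carbon has two hydrogens and is bonded to C3 and to O1. What about the other end of the molecule? C6 bears a trichloromethyl group, a single bond to O1 and a double bond to N7, and N7 carries one hydrogen.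

Now look at the right-hand side. What is this molecule? It is an amide, in which N7 links C6 to C2. Which bonds are new, and which are gone? N7-C2 forms and O1-C9 breaks. Around the heteroatoms, C6-O1 rises to a double bond and N7-C6 drops to a single bond. Along the carbon chain, C9-C3 rises to a double bond and C3-C2 drops to a single bond.

What does C2 carry on this side? You count N7, C3, the tolyl ring and one hydrogen, and the product is drawn with one defined configuration at this carbon. C3 and C9 form a vinyl group, with C9 as its methylene end. Both molecules are neutral and share one formula.

Both levels are run on one set of geometries, from B3LYP-D3(BJ)/def2-SVP; reaction energies are differences between the reactant and the product, each at its lowest located minimum; the energies are electronic, in the gas phase. At B3LYP-D3(BJ)/def2-SVP this step's reaction energy is -15.9 kcal/mol; at B3LYP-D3(BJ)/def2-TZVP it is -14.4 kcal/mol, a shift of +1.5 kcal/mol. Over 279 counted steps of this class, the shift has its median at +1.6 kcal/mol; +0.6 kcal/mol to +2.5 kcal/mol holds eight of ten; among those counted, this step lies inside that span. As to a further step of the class, add 1.6 kcal/mol to its reaction energy at B3LYP-D3(BJ)/def2-SVP to estimate the one at B3LYP-D3(BJ)/def2-TZVP, usually to within 1.0 kcal/mol, that span's farthest reach from its median; such a margin covers the move from one level to the other and says nothing of the error left at the second. On this step: -15.9 kcal/mol plus 1.6 kcal/mol gives -14.3 kcal/mol; at B3LYP-D3(BJ)/def2-TZVP the calculation gives -14.4 kcal/mol; the two values lie 0.1 kcal/mol apart, inside the margin.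

How often such an estimate holds was counted on some computed cases of the class; for further cases it may hold less often.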